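The reactant `COC(=O)[NH:3][CH2:1][CH3:2]` is a methyl carbamate whose nitrogen N3 carries an ethyl group. C1 is the carbon next to N3; it bears H1, one further hydrogen and the methyl carbon C2. On its other side N3 is bonded to the carbonyl carbon of the ester-bearing unit and keeps its own hydrogen. In the step `COC(=O)[NH:3][CH2:1][CH3:2]>>COC(=O)[NH+:3]=[CH-:1].[CH4:2]` two substituents leave the same carbon. The C2-C1 bond breaks, the C1-H1 bond breaks, and the C2-H1 bond forms, so that methane `[CH4:2]` departs. What remains is `[CH-:1]=[NH+:3]C(=O)OC`, in which C1 keeps only N3 and one hydrogen as neighbours and is drawn with a negative formal charge beside a positive N3. C1, C2 and H1 make up a three-membered ring at the transition state, and the C1-N3 bond lies outside that ring.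

From the structures alone a forecaster reasoned as follows. The forecaster judged that two strong single bonds would be given up in exchange for one new bond to hydrogen and a weak contribution from the nitrogen lone pair. It reasoned that this lone pair should already be partly committed to the carbonyl group, so that its help to C1 would be small. The forecaster concluded that the step should cost a great deal of energy, and it expected the transition state to be late for that reason. The forecaster pictured the methyl carbon swinging away from C1 at the outset, with H1 expected to settle on C2 only afterwards. C2-C1 was therefore expected to change before C2-H1, and the forecaster thought that the path would run in two stages through a single saddle point. The barrier was expected to reflect the intrinsic cost of expelling an alkane, which the forecaster thought would be tempered only slightly by nitrogen.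

Two conventions are needed to follow the path: charges are IAO charges and bond orders are Wiberg bond orders in the IAO basis, and barriers are counted from the minimum at the reactant end of the path; unless something else is named they are given in electronic energy, in the gas phase, at B3LYP-D3(BJ)/def2-SVP.

The place to look at the start of the stretch is the triangle of C1, C2 and H1, where the separation of the two carbons can be set beside the position of the hydrogen: at 6% of the stretch of the path in which the bonds change the electronic energy at B3LYP-D3(BJ)/def2-SVP in the gas phase is 62.0 kcal/mol above the minimum at the reactant end of the path, with C2-H1 at 1.92 Å (bond order 0.03), C1-H1 at 1.09 Å (0.92), C2-C1 at 2.13 Å (0.85). The next question is where the top of the profile stands. In the calculation, the transition state lies at 29% of the stretch of the path in which the bonds change. On the position of the saddle point, the blind forecast that the transition state would be late does not hold: judged by how far the bond changes have come, the transition state is early. Its height comes out as a barrier in electronic energy above the minimum at the reactant end of the path at B3LYP-D3(BJ)/def2-SVP in the gas phase that comes to 82.4 kcal/mol. A single-point energy on the same geometry yields a barrier in electronic energy above the minimum at the reactant end of the path at ωB97M-V/def2-TZVP//B3LYP-D3(BJ)/def2-SVP in the gas phase that comes to 85.8 kcal/mol. As to the height, the blind forecast of 84.0 kcal/mol for the barrier in electronic energy above the minimum at the reactant end of the path at B3LYP-D3(BJ)/def2-SVP in the gas phase lies 1.6 kcal/mol over the calculated value and counts as a hit.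

How do the three bonds of the triangle share out their change along the stretch? For the carbon-carbon bond, C2-C1 reaches half of its change at 31% of the stretch of the path in which the bonds change. For the two bonds to the migrating hydrogen, C2-H1 reaches half of its change at 34% of that stretch, and C1-H1 reaches half of its change at 34% of that stretch. The blind forecast that C2-C1 would change before C2-H1 along the path stays open: the calculation does not settle it. Regarding the course of the path as a whole, the forecast that the path would run in two stages does not hold: along the path the bonds change in one stage.

What is left to inspect is the product end, where methane and the remaining fragment can be examined through the same three distances: at 97% of the stretch of the path in which the bonds change the electronic energy at B3LYP-D3(BJ)/def2-SVP in the gas phase is 67.8 kcal/mol above the minimum at the reactant end of the path, with C2-H1 at 1.10 Å (bond order 0.92), C1-H1 at 2.06 Å (0.05), C2-C1 at 2.84 Å (0.05).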